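`COC(OC)[N+:3]([B-:5](F)(F)[CH2:8][CH:7]=[CH2:4])=[CH2:9]`

C4-C9 has to form and C8-B5 has to break in `COC(OC)[N+:3]([B-:5](F)(F)[CH2:8][CH:7]=[CH2:4])=[CH2:9]>>COC(OC)[N:3]([B:5](F)F)[CH2:9][CH2:4][CH:7]=[CH2:8]`. Reading the left side: N3 carries a formal plus charge and a double bond to C9, and it also holds the carbon with the two methoxy groups. B5 carries a formal minus charge, two fluorines and the allyl chain, attached through C8. On the right side, C9 links N3 to C4 and the chain ends in a new terminal double bond. In the same step C7-C8 rises to a double bond, while C4-C7 and N3-C9 each drop to a single bond. As drawn, from left to right, this step is a transfer of the allyl group from boron to the imine carbon within the adduct of an allylborane with an imine, over a ring of six, giving an aminoborane. Going round the reacting atoms, N3, B5, C8, C7, C4 and C9 make up a ring of six at the saddle point, and its shape there is a boat.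

Three things to pin down for my notes. How high is this saddle point? How does the number for one and the same saddle point move from one kind of energy to the next? And where does the count start?

For the convention: the level is ωB97M-V/def2-TZVP//B3LYP-D3(BJ)/def2-SVP in the gas phase, the energies are given in electronic energy and a barrier is counted from the reactant at its lowest located minimum, unless something else is named. Bare electronic energy comes first, and here the saddle point has a barrier that comes to 14.2 kcal/mol above the reactant at its lowest located minimum, in electronic energy at ωB97M-V/def2-TZVP//B3LYP-D3(BJ)/def2-SVP in the gas phase. With zero-point energy in, next comes a barrier that comes to 14.4 kcal/mol above the reactant at its lowest located minimum, in electronic energy with zero-point energy at ωB97M-V/def2-TZVP//B3LYP-D3(BJ)/def2-SVP in the gas phase. Enthalpy is the next rung, with a barrier that comes to 13.6 kcal/mol above the reactant at its lowest located minimum, in enthalpy at ωB97M-V/def2-TZVP//B3LYP-D3(BJ)/def2-SVP in the gas phase.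

Now the rung that matters for rates. The harmonic treatment gives a barrier that comes to 15.7 kcal/mol above the reactant at its lowest located minimum, in free energy (harmonic, 1 atm) at ωB97M-V/def2-TZVP//B3LYP-D3(BJ)/def2-SVP in the gas phase. Treating the low modes after Grimme, the calculation has a barrier that comes to 15.4 kcal/mol above the reactant at its lowest located minimum, in free energy (low modes after Grimme, 1 atm) at ωB97M-V/def2-TZVP//B3LYP-D3(BJ)/def2-SVP in the gas phase.

The last item on the ladder is the standard state. The harmonic line carries a barrier that comes to 15.7 kcal/mol above the reactant at its lowest located minimum, in free energy (harmonic, 1 M) at ωB97M-V/def2-TZVP//B3LYP-D3(BJ)/def2-SVP in the gas phase, and the Grimme line carries a barrier that comes to 15.4 kcal/mol above the reactant at its lowest located minimum, in free energy (low modes after Grimme, 1 M) at ωB97M-V/def2-TZVP//B3LYP-D3(BJ)/def2-SVP in the gas phase.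

On to the starting point of the count. All the barriers so far start from the reactant at its lowest located minimum. The minimum at the reactant end of the path is a starting point of its own, and from there the calculation has a barrier that comes to 12.8 kcal/mol above the minimum at the reactant end of the path, in electronic energy at ωB97M-V/def2-TZVP//B3LYP-D3(BJ)/def2-SVP in the gas phase.

Now for where the step leads, which is the aminoborane on the right of the drawing. The step has a -28.3 kcal/mol reaction energy between the minima at the two ends of the path, in electronic energy at ωB97M-V/def2-TZVP//B3LYP-D3(BJ)/def2-SVP in the gas phase. The same step shows a -28.2 kcal/mol reaction energy between the minima at the two ends of the path, in electronic energy at B3LYP-D3(BJ)/def2-SVP in the gas phase.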